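Notes to self on this step: `N(C[C@@H]1CNCC1)C(=O)[c:7]1[cH:6]c(C(C)C)no1.F[C:9](F)F>>[C@H:6]1(C(C(C)C)=NO[C:7]1C(=O)NC[C@@H]1CNCC1)[C:9](F)(F)F`.

One bond has to be made, C6-C9, and nothing is drawn as breaking. C6-C7 turns into a single bond in the product. The drawing shows an addition of a small carbon radical to a ring carbon of a five-membered aromatic ring.

Now the surroundings of the reacting atoms. C9 is the radical carbon and carries three fluorines. In the substrate, C6 carries a hydrogen and has two ring neighbours: C7 and the ring carbon with the isopropyl group. C7 carries the ring oxygen and the amide group, and the amide nitrogen links through a methylene to the saturated nitrogen ring. In the product, C6 holds both its hydrogen and the trifluoromethyl group, while C7 is drawn with three bonds and the unpaired electron. The carbon-nitrogen bond of the ring is drawn double there.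

Open questions, then. How far apart are C6 and C9 in the transition structure? What does C6-C7 look like in that structure, set beside the substrate? How high is the barrier, and where does the step come out?

The forming bond first: the optimised structure shows C6-C9 measuring 2.23 Å at the saddle. For the ring bond, the calculation gives a C6-C7 separation of 1.35 Å at the reactant end, and next to it C6-C7 measuring 1.37 Å in the transition state. On the other side of the step, the geometry has C6-C9 at 1.53 Å at the product end, alongside C6-C7 measuring 1.48 Å at the product end.

Now the energies. A note on conventions: the measure is gas-phase free energy (298 K and 1 atm, Grimme's treatment of low modes), from the separated molecules. Both geometries and energies were taken from a neural network potential named OrbMol v2. Adding C9 to C6 faces a barrier of 14.7 kcal/mol. The balance of the step is a reaction energy that comes to -12.9 kcal/mol between the separate, relaxed molecules of both sides. One starting conformer underlies the barrier. The potential was built to copy ωB97M-V with def2-TZVPD. The energy of the separated reactants was raised by four tenths of a kcal/mol, a shift fitted to DFT on like steps.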